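The question: for the step `[CH:3]#[N+:6][NH-:5].O=[N+]([O-])c1ccc(C[C:7]#[CH:9])cc1>>O=[N+]([O-])c1ccc(C[c:7]2[cH:3][n:6][nH:5][cH:9]2)cc1`, how high is the barrier, how long are the forming bonds C3-C7 and N5-C9 at the transition state, and what does that transition state look like?

What the forecaster could see were the drawn structures, the bonds that change, the level and the medium; what it could not see was any number of the calculation. The step drawn here, read from left to right, is a 1,3-dipolar cycloaddition of a nitrile imine to an alkyne. Partner A is `[CH:3]#[N+:6][NH-:5]`, which bears C3, N5 and N6, and partner B is `[CH:9]#[C:7]Cc1ccc([N+](=O)[O-])cc1`, which bears C7 and C9. As drawn, C3 carries one hydrogen and is triply bonded to N6, which bears a positive formal charge. N6 is joined to N5, which carries one hydrogen and a negative formal charge. In the other molecule, C7 and C9 are joined by a triple bond, C9 is the terminal carbon with its hydrogen, and C7 is attached to a methylene that leads to a benzene ring with a nitro group opposite. Two bonds form, C3-C7 and N5-C9, so C3, N6, N5, C9 and C7 close a ring of five atoms in the product.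

The forecaster reasoned that the methylene should keep the nitro-bearing ring from acting strongly on C7 and C9. It judged the alkyne to be essentially unactivated. It reasoned that the small nitrile imine should be highly reactive with a narrow frontier gap. The forecaster thought a dipole of this kind should need no help from its partner to pass the barrier above the preformed complex. The forecaster judged C3 to be the more tightly bonding end of the dipole, and it expected N5 to lag at C9. The forecaster expected C3-C7 to be the shorter forming bond at the transition state, with both contacts still long. It reasoned that a very exergonic step with a reactive dipole should pass an early transition state, with only slight deformation of either partner.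

Now to the calculation. The saddle point has a single imaginary frequency of 421i cm-1. Of the stretching of the two forming bonds in the imaginary mode, C3-C7 makes up 66%. The carbon-carbon contact comes out with a C3-C7 distance of 2.32 Å at the transition state; the forecast of 2.22 Å for C3-C7 was 0.10 Å too short, which counts as a hit. On the nitrogen side the optimised structure has an N5-C9 distance of 2.39 Å. The forecast of 2.40 Å for N5-C9 was 0.01 Å too long, which counts as a hit. For scale, the finished ring has a C3-C7 distance of 1.42 Å at the product end of the path and an N5-C9 distance of 1.36 Å.

Bond orders are Wiberg bond orders in the IAO basis and charges are IAO charges, at B3LYP-D3(BJ)/def2-SVP. The two new contacts carry a C3-C7 bond order of 0.24 at the transition state and an N5-C9 bond order of 0.22. Measured against the finished bonds, C3-C7 stands at 18% of its change in bond order, and N5-C9 stands at 17% of its change in bond order. The step has a synchronicity of 0.98 at the transition state. The bonds already present in the partners show an N6-N5 bond order of 1.49 at the transition state, a C3-N6 bond order of 2.14 and a C7-C9 bond order of 2.62. Along the path the bonds change in one stage. On the look of the saddle point, the blind forecast that the transition state would be early holds: this is an early transition state.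

The remaining question is the energy. What follows is free energy (low modes after Grimme, 1 atm) at B3LYP-D3(BJ)/def2-TZVP on geometries from B3LYP-D3(BJ)/def2-SVP in the gas phase, with each barrier counted from the complex of the two partners, wherever nothing else is named. Distorting the partners into their saddle-point geometries costs energy on both sides: the electronic distortion energy of partner B at B3LYP-D3(BJ)/def2-SVP in the gas phase, 6.6 kcal/mol, is smaller than that of partner A, 10.9 kcal/mol. The 10.9 kcal/mol of electronic energy to distort partner A, the 6.6 kcal/mol of electronic energy to distort partner B and the electronic interaction energy of -11.3 kcal/mol between them add up to the barrier of 6.2 kcal/mol in electronic energy above the separated molecules at B3LYP-D3(BJ)/def2-SVP in the gas phase. Over the whole step the calculation has a -87.8 kcal/mol reaction energy in free energy (low modes after Grimme, 1 atm) between the minima at the two ends of the path at B3LYP-D3(BJ)/def2-TZVP//B3LYP-D3(BJ)/def2-SVP in the gas phase. The climb that the question asks about comes to a barrier of 15.2 kcal/mol in free energy (low modes after Grimme, 1 atm) above the complex of the two partners at B3LYP-D3(BJ)/def2-TZVP//B3LYP-D3(BJ)/def2-SVP in the gas phase. The blind forecast of 14.0 kcal/mol for the barrier in free energy (low modes after Grimme, 1 atm) above the complex of the two partners at B3LYP-D3(BJ)/def2-TZVP//B3LYP-D3(BJ)/def2-SVP in the gas phase was 1.2 kcal/mol too low, which counts as a hit.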